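The question: for the step `CC(O)[CH:8]([OH:5])[N:1](C)[C:10](C)=[O:9]>>CC(O)[C:8](=[O:5])[N:1](C)[CH:10](C)[OH:9]`, how far apart do the barriers from two kinds of calculation on one set of geometries lie, where does this step stand among its like, and what is to be allowed for on a next step of its class? C10-H8 and O9-H5 have to be made, and C8-H8 and O5-H5 have to be broken. This step is classed by the bonds that change in it: a carbon-hydrogen bond forms, a hydrogen-oxygen bond forms, a carbon-hydrogen bond breaks, a hydrogen-oxygen bond breaks, a carbon-oxygen single bond becomes a double bond and a carbon-oxygen double bond becomes a single bond; the other members are steps that start from one molecule, taken from two public data sets and computed anew, that share this pattern. The sorting looks at the changing bonds and at which of them share an atom, at nothing beyond in the molecule; the members hold up to 10 non-hydrogen atoms.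

The reactant is one open chain with no ring as drawn, and at its centre stands the tertiary amide nitrogen N1. N1 bears a methyl group and two carbons, C8 and C10. C10 is the carbonyl carbon of an acetyl group: it carries a methyl group and is double-bonded to O9. C8 is a saturated carbon: it carries H8, the hydroxyl oxygen O5 with its hydrogen H5, and a side chain of two carbons with a further hydroxyl group on the carbon joined to C8. H8 passes from C8 to C10, and H5 passes from O5 to O9, both across N1 in the same step. C8-O5 rises to a double bond, and C10-O9 drops to a single bond. At the saddle point six of the seven named atoms form a ring, and the seventh lies outside it. In the product the amide carbonyl group stands at C8, with the hydroxyl-bearing side chain on it, and C10 is a saturated carbon with the former H8 and a new hydroxyl group on O9.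

The geometries come from B3LYP-D3(BJ)/def2-SVP; the barriers, electronic energies in the gas phase, count from the minimum at the reactant end of the path. The barrier of this step: 61.9 kcal/mol at B3LYP/def2-SVP; 62.3 kcal/mol at B3LYP-D3(BJ)/def2-SVP; the move, +0.4 kcal/mol. Eight of ten of the 80 steps of its class computed alike show a move between -1.2 kcal/mol and +0.1 kcal/mol, with a median of -0.5 kcal/mol: this step lies over the upper end of that span. In the median the class hardly moves, by -0.5 kcal/mol: what matters is the allowance; what carries over to a next step computed alike is the barrier at B3LYP/def2-SVP plus the class's median, with an allowance of 0.7 kcal/mol, as an estimate of the barrier at B3LYP-D3(BJ)/def2-SVP: the sum lay that near in eight of ten or more of the steps counted. If nothing is added, this step's barrier at B3LYP/def2-SVP is 0.4 kcal/mol off the one at B3LYP-D3(BJ)/def2-SVP; the class's median added gives a sum of 61.4 kcal/mol, 0.9 kcal/mol away: outside the allowance; here the barrier at B3LYP/def2-SVP taken as it is lies nearer than the sum. This step is one of the 80 steps counted.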